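Look first at what stays the same: every atom keeps its bonded partners, and the drawing for the start serves for the end as well. Here is the molecule, `C(n1nc(C(O)=O)c[c:7]1[NH:4][C:2]([CH2:3][CH2:6]c1ccc(cc1)C)=[O:5])c1ccc(cc1)F`. The step is a turn about the carbon-nitrogen bond of an N-aryl amide. You are looking at one axis, C2-N4, with a group of atoms on each side of it. C2 carries O5 and the chain through C3 and C6, and that chain ends in a benzene ring with a methyl group opposite the point of attachment. N4 carries H4 and C7, and C7 belongs to a pyrazole ring. The ring nitrogen beside C7 holds a fluorobenzyl group, and a carboxylic acid sits further around the ring. Both geometries and energies rest on the neural network potential OrbMol v2. What does the drawing leave open for you? Which group faces O5, what does N4 do on the way, how far do the neighbours follow, and how high is the pass?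

Take the first question. The side of O5 is held by H4 at the outset and by C7 at the finish. The torsion angle O5-C2-N4-H4 goes from about 5° at the outset to 68° at the top and to about 170° at the finish. And the other group on N4? At the top the torsion angle O5-C2-N4-C7 comes to -59°; it is about 165° at the outset and about 5° at the finish. Picture the midpoint of the turn. At the top both groups on N4 lean toward O5, one on each face of the carbonyl plane. Does the axis itself stretch? C2-N4 runs from 1.38 Å through 1.46 Å at the top to 1.38 Å. Does N4 keep its shape? The sum of the three bond angles at N4 moves from 357° through about 335° at the top to 359°.

Now look beyond the axis. Does the chain on C2 stay still? The group joined through C3-C2 turns as well. The torsion angle C6-C3-C2-O5 reads -1° at the top, against about 95° at the outset and about -25° at the finish. At the top C2-C3 reads 1.50 Å; it is 1.51 Å at the outset and 1.51 Å at the finish. And the pyrazole on N4? The group joined through N4-C7 turns as well. The potential was trained to match ωB97M-V in def2-TZVPD.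

How high is the pass you have just walked? The zero is the first minimum, with gas-phase electronic energy, save where noted. You cross a saddle point 15.1 kcal/mol above the start in electronic energy, and the thermal count gives 14.5 kcal/mol as the free energy of activation at 298 K (low modes after Grimme). The barrier is that of one starting conformer. Where do you come down? The end lies at 0.9 kcal/mol in electronic energy against the start, which counts as level. The free energy of the step at 298 K comes to 0.2 kcal/mol. Finally, look back at N4. Just one of the two ways over the top was followed.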